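Which bonds have to be made and broken in `C[C@@H](C1CCC1)[CH:8]=[O+:4][BH-:5](C)C>>C[C@@H](C1CCC1)[CH2:8][O:4][B:5](C)C`, and what are the molecules on its two sides?

The bond to be made is H5-C8, and the bond to be broken is B5-H5. As drawn, from left to right, this step is a hydride shift from boron to carbon in the Lewis adduct of a borane and a carbonyl compound.

On the left stands one molecule, `C[BH-:5](C)[O+:4]=[CH:8][C@@H](C)C1CCC1`: an aldehyde whose oxygen O4 is bound to the boron B5 of dimethylborane. The drawing joins C8 to O4 by a double bond and puts a formal positive charge on O4 and a formal negative charge on B5. B5 is four-coordinate on this side, with H5 and two methyl groups beyond O4. The branched alkyl group at C8 holds a stereocentre and a cyclobutyl ring. B5 and C8 are both bonded to O4, so H5 changes partner between two atoms that share one neighbour.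

On the right stands one molecule as well, `C[B:5](C)[O:4][CH2:8][C@@H](C)C1CCC1`: an alkoxydimethylborane, in which O4 links C8 to B5. C8 is a methylene carbon on this side, with the former H5 as one of its two hydrogens. C8-O4 drops to a single bond. The formal charges on O4 and B5 are gone, and B5 is three-coordinate.

Throughout this class one molecule becomes another; the two reaction energies told here are taken between the reactant and the product, each at its lowest located minimum, as the product side's energy less the reactant side's; geometries, harmonic frequencies and energies are all computed at B3LYP-D3(BJ)/def2-SVP in the gas phase. This step's reaction energy is -45.2 kcal/mol in electronic energy and -42.8 kcal/mol with zero-point energy: a correction of +2.4 kcal/mol. Every vibration keeps some energy even at absolute zero, its zero-point energy; as many molecules leave as entered, and what changes is how stiff the vibrations are. Leaving the class aside and counting all 14,077 computed steps in which one molecule becomes another, none larger than 26 non-hydrogen atoms, the median of the corrections is 0.0 kcal/mol and four in five fall between -0.9 kcal/mol and +1.8 kcal/mol; for any such step of a class not counted here the electronic reaction energy stands as the estimate; margin 1.8 kcal/mol. Set apart as this class, 253 counted steps show a median correction of +2.6 kcal/mol, with +2.1 kcal/mol to +2.8 kcal/mol for four in five; this step lies inside that range. To estimate the reaction energy with zero-point energy of a further step of this class, add 2.6 kcal/mol to its electronic reaction energy and allow 0.5 kcal/mol, that range's farthest reach from its median; neither margin says how accurate a reaction energy is at this level: each measures the spread of the correction. On this step the coarser rule adds nothing: -45.2 kcal/mol against -42.8 kcal/mol computed, 2.4 kcal/mol apart, outside the coarser rule's margin of 1.8 kcal/mol. With the class known, -45.2 kcal/mol plus 2.6 kcal/mol comes to -42.6 kcal/mol, which leaves 0.2 kcal/mol to the computed -42.8 kcal/mol, inside the class's margin of 0.5 kcal/mol; on this step the class's rule is the closer of the two.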